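What happens, bond by bond, when these two molecules meet, and how high is the barrier?

Start with the drawing, `C/[N+:4]([CH2-:5])=[CH:8]/C.C/[CH:7]=[CH:6]/OC(F)(F)F>>C[N:4]1[CH2:5][C@@H:7](C)[C@H:6](OC(F)(F)F)[C@H:8]1C`, and with the groups on the reacting atoms. N4 carries a methyl group and stands between C5 and C8. C5 is an unsubstituted methylene end with a formal negative charge. C8 carries a methyl group and is double-bonded to N4, which bears the formal positive charge. On the other molecule, C6 and C7 are joined by a double bond. C7 carries a methyl group, and C6 carries the trifluoromethoxy group through its oxygen.

The step drawn here, read from left to right, is a 1,3-dipolar cycloaddition of an azomethine ylide to an alkene.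

Partner A is `[CH2-:5]/[N+:4](C)=[CH:8]\C`, which bears N4, C5 and C8, and partner B is `C/[CH:7]=[CH:6]/OC(F)(F)F`, which bears C6 and C7.

Two bonds have to form, C5-C7 and C8-C6, so a five-membered ring closes. C8-N4 drops to a single bond, and C6-C7 drops to a single bond. The product as drawn carries no formal charge on N4 or C5.

Now think ahead from those structures. The forecaster reasoned that C5 would be the best donor because it would carry no alkyl group. It thought the trifluoromethoxy group would be a poor donor. It mistook C7 for the best acceptor, though in an enol ether that carbon, the one farther from the oxygen, is the nucleophilic end. The forecaster expected C5-C7 to lead at the transition state and to be the shorter of the two forming bonds. It reasoned that C8-C6 would lag because it would join two substituted carbons. The forecaster judged that the orbital match would be mediocre. It expected the substituents at both ends to add to the cost of reaching the barrier, and it guessed the height of that barrier from these two points.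

The transition state in question is the exo one. Its optimised structure has C8-C6 at 2.39 Å and C5-C7 at 2.51 Å at the transition state. About C8-C6, the forecast of 2.42 Å for C8-C6 came out 0.03 Å too long, which counts as a hit. The forecast of 2.21 Å for C5-C7 came out 0.30 Å too short.

The charges are IAO charges and the bond orders are of Wiberg's kind, in the IAO basis, at B3LYP-D3(BJ)/def2-SVP. How far has each new bond come, then? The structure shows a C8-C6 bond order of 0.25 at the transition state and a C5-C7 bond order of 0.25. The blind forecast that C5-C7 would be further along than C8-C6 at the transition state does not hold: C8-C6 and C5-C7 are about equally far along at the transition state. The two bonds drawn double on the left show a C8-N4 bond order of 1.32 at the transition state and a C6-C7 bond order of 1.63. The two forming bonds have made 24% of their change in bond order on average, and this is an early transition state. As for the shape of the path, along the path the bonds change in one stage.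

Which partner gives electrons on the way there? Partner A has given up 0.18 e of charge at the transition state, and partner B has taken up 0.18 e of charge at the transition state. The frontier orbitals can be set beside this: the gap from the HOMO of partner A to the LUMO of partner B at B3LYP-D3(BJ)/def2-SVP, 4.2 eV, is smaller than the gap from the HOMO of partner B to the LUMO of partner A at B3LYP-D3(BJ)/def2-SVP, 7.2 eV.

Now for the energy. Unless something else is named, barriers are counted from the separated molecules and given in electronic energy, in the gas phase, at ωB97M-V/def2-TZVP//B3LYP-D3(BJ)/def2-SVP. Bending the two partners into shape has its price: the electronic distortion energy of partner A at B3LYP-D3(BJ)/def2-SVP in the gas phase, 7.4 kcal/mol, and that of partner B, 7.8 kcal/mol, are about the same. Against that stands an electronic interaction energy of -17.7 kcal/mol between the two distorted partners at the transition state at B3LYP-D3(BJ)/def2-SVP in the gas phase.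

How high is the climb, then? The calculation arrives at a 0.7 kcal/mol barrier at ωB97M-V/def2-TZVP//B3LYP-D3(BJ)/def2-SVP in the gas phase, in electronic energy, above the separated molecules. The second way of counting gives a 7.2 kcal/mol barrier at ωB97M-V/def2-TZVP//B3LYP-D3(BJ)/def2-SVP in the gas phase, in electronic energy, above the complex of the two partners. The blind forecast of 16.5 kcal/mol for the barrier in electronic energy above the separated molecules at ωB97M-V/def2-TZVP//B3LYP-D3(BJ)/def2-SVP in the gas phase came out 15.8 kcal/mol too high. The step ends at a -74.4 kcal/mol reaction energy at ωB97M-V/def2-TZVP//B3LYP-D3(BJ)/def2-SVP in the gas phase, in electronic energy, between the separate, relaxed molecules of the two sides. Endo and exo go by the alkene's methyl group here, and not by its ether group.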